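My bonds to make and break sit in this step: `C[CH:9]=[CH2:3].C=[C:7]=[C:4](O)[CH2:1]O>>C=[C:7](/[C:4](O)=[CH:1]\O)[CH:9](C)[CH3:3]`. C3-H1 forms. C9-C7 forms. That makes two new bonds. C1-H1 breaks. Now the order changes that I can read off the drawing. C4-C1 rises to a double bond. C4-C7 drops to a single bond. C9-C3 drops to a single bond.

I follow the atoms. H1 leaves C1, which carries a hydroxyl group, and lands on C3, the methylene end of the alkene. C9 carries the methyl group and binds C7, which stands between two double bonds in the reactant. At the saddle point the reacting atoms C1, H1, C3, C9, C7 and C4 form a ring of six atoms.

I settle the geometries now. The saddle point and the minima on both sides were optimised at B3LYP-D3(BJ)/def2-SVP. The calculations at M06-2X/def2-TZVP and ωB97M-V/def2-TZVP are single points on those geometries. So I have two open questions. How high is the barrier at each level? How large is the shift between the optimisation level and each single point?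

I need a convention for the energies. Unless something else is named, an energy here is an electronic energy at B3LYP-D3(BJ)/def2-SVP in the gas phase, and a barrier is counted from the separated molecules. I start at the level of the optimisation. The calculation gives a barrier in electronic energy above the separated molecules at B3LYP-D3(BJ)/def2-SVP in the gas phase that comes to 24.9 kcal/mol.

I take the next level on my list. This single point yields a barrier in electronic energy above the separated molecules at M06-2X/def2-TZVP//B3LYP-D3(BJ)/def2-SVP in the gas phase that comes to 33.1 kcal/mol. What is the shift against my starting number? In electronic energy in the gas phase, the change from B3LYP-D3(BJ)/def2-SVP to M06-2X/def2-TZVP//B3LYP-D3(BJ)/def2-SVP raises the barrier, counted from the separated molecules, by 8.2 kcal/mol.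

One level remains. Here I get a barrier in electronic energy above the separated molecules at ωB97M-V/def2-TZVP//B3LYP-D3(BJ)/def2-SVP in the gas phase that comes to 32.9 kcal/mol. And the shift for this one? In electronic energy in the gas phase, the change from B3LYP-D3(BJ)/def2-SVP to ωB97M-V/def2-TZVP//B3LYP-D3(BJ)/def2-SVP raises the barrier, counted from the separated molecules, by 8.0 kcal/mol.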